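`Cc1ccc(-c2c[s:1][c:2]([N:7]([CH3:3])[C:5](=[O:4])[c:6]3scc[cH:8]3)n2)c(C)c1`

Start with the rings: a benzene ring bearing methyl groups is joined by a single bond to a thiazole ring, and a thiophene ring sits at the far end. The thiazole ring holds S1 and C2, and C2 is bonded to N7. That nitrogen also carries methyl C3 and carbonyl carbon C5, which bears O4 and joins the thiophene ring at C6. Here is the drawing: `Cc1ccc(-c2c[s:1][c:2]([N:7]([CH3:3])[C:5](=[O:4])[c:6]3scc[cH:8]3)n2)c(C)c1` Which bond moves? It is C5-N7, the link between the carbonyl carbon and the nitrogen. The step is a rotation around the carbon-nitrogen bond of an N-aryl amide. On one end of that bond sit O4 and C6, on the other C3 and C2. Both energies and geometries were produced by the neural network potential OrbMol v2.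

The forecaster saw in C5-N7 a tertiary amide bond whose partial double character had to be broken, and judged the turn easier than in a simple alkyl amide. The nitrogen lone pair was also drawn into the electron-poor thiazole through C2, the thiophene ring fed the carbonyl and reduced its demand on nitrogen, and the crowding of the flat forms was relieved on twisting. At the transition state, the forecaster reasoned, the lone pair was lost to the carbonyl yet could still reach the thiazole, which softened the barrier further. Before the turn the forecaster placed C3 beside O4, with the rings facing each other, twisted and stacked at a cost in conjugation. After the turn the forecaster placed C2 beside O4, with the thiazole lying almost in the amide plane and S1 in a favourable contact with O4, paid for by C3 pressing against the thiophene near C8. These effects seemed almost to cancel, with the sulfur-oxygen contact winning by a little in the gas phase and leaving the end slightly below the start. The axis, the forecaster thought, stretched at the saddle point toward a single bond.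

Energies are gas-phase electronic energy, measured from the starting minimum. The turn from the first minimum meets a barrier of 9.1 kcal/mol. The path began from one initial conformer. And the forecast? On the barrier the forecaster gave 13.0 kcal/mol, which is 3.9 kcal/mol too high. The second minimum sits 7.5 kcal/mol above the first. That leaves a barrier of 1.6 kcal/mol for the way back. On end minus start the forecaster named -1.0 kcal/mol, which is 8.5 kcal/mol too low.

Which atoms trade sides? C3 and C2 trade places: C3 is on the side of O4 before the turn, C2 after the turn. The dihedral angle O4-C5-N7-C3 goes from about 5° before the turn to 83° at the transition state and to about 135° after the turn. The dihedral angle O4-C5-N7-C2 reads -60° at the saddle point, against about -150° before the turn and about -20° after the turn. At the transition state both groups on N7 lean toward O4, one on each face of the carbonyl plane. Only one of the two ways over the top was calculated. How far does the axis stretch? Before the turn C5-N7 is 1.39 Å, at the transition state 1.45 Å, after the turn 1.41 Å. For the axis at the saddle point the guess came to 1.43 Å, 0.02 Å too short. The angle sum at N7 moves from 354° through about 350° at the saddle to 355°. C5-C6 moves from 1.48 Å through 1.46 Å at the saddle point to 1.48 Å. Do the rings stay still? The group joined through C2-N7 turns as well. At the transition state the tilt about C2-N7, counted from flat, comes to about 10°; it is about 75° before the turn and about 20° after the turn. And the thiophene end? The group joined through C5-C6 turns as well. Before the turn the twist about C5-C6 (zero when flat) is about 25°, at the transition state about 5°, after the turn about 25°. The potential imitates ωB97M-V in def2-TZVPD.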